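`CS[c:1]1o[cH:2][cH:9][cH:8]1.C/[CH:3]=[CH:4]\C#N`

I start with the ring in which the bonds change. At the saddle point the reacting atoms form a ring of six atoms: C1, C8, C9, C2, C3, C4. The shape is endo. I write the step out in full: `CS[c:1]1o[cH:2][cH:9][cH:8]1.C/[CH:3]=[CH:4]\C#N>>CS[C@:1]12O[C@H:2]([CH:9]=[CH:8]1)[C@H:3](C)[C@@H:4]2C#N`.

Now the partners. The diene is `CS[c:1]1[cH:8][cH:9][cH:2]o1`. C1 carries the methylthio group and is joined to the ring oxygen. C2 is joined to the same oxygen from the other side. The alkene is `C/[CH:3]=[CH:4]\C#N`. C3 carries the methyl group, C4 the cyano group.

I go through the bonds one by one. C1-C4 forms. C2-C3 forms. That makes two new bonds. C1-C8 drops to a single bond. C9-C2 drops to a single bond. C4-C3 drops to a single bond. C8-C9 rises to a double bond. The outcome is `CS[C@@:1]12[CH:8]=[CH:9][C@@H:2](O1)[C@H:3](C)[C@@H:4]2C#N`, with the oxygen as a bridge from C1 to C2.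

The bookkeeping is done. What is open? How high is the barrier? How does the reaction energy come out? And how far does the barrier differ from one level to another, when the structures stay as they were optimised?

I fix the convention before any energy: the level is B3LYP-D3(BJ)/def2-SVP in the gas phase and the energies are given in electronic energy, unless something else is named; a barrier is counted from the separated molecules.

For the geometry's own level the calculation finds a barrier in electronic energy above the separated molecules at B3LYP-D3(BJ)/def2-SVP in the gas phase that comes to 15.0 kcal/mol. Beside it stands a reaction energy in electronic energy between the separate, relaxed molecules of the two sides at B3LYP-D3(BJ)/def2-SVP in the gas phase that comes to -8.7 kcal/mol.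

I keep the same geometries throughout and go on by name.

The level of the same name but for its dispersion term comes next. I note a barrier in electronic energy above the separated molecules at B3LYP/def2-SVP//B3LYP-D3(BJ)/def2-SVP in the gas phase that comes to 25.7 kcal/mol. Its reaction energy enters as a reaction energy in electronic energy between the separate, relaxed molecules of the two sides at B3LYP/def2-SVP//B3LYP-D3(BJ)/def2-SVP in the gas phase that comes to 1.6 kcal/mol. As for the shift, set against B3LYP-D3(BJ)/def2-SVP, B3LYP/def2-SVP//B3LYP-D3(BJ)/def2-SVP raises the barrier, counted from the separated molecules, by 10.7 kcal/mol, both in electronic energy in the gas phase.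

Then the other basis set. Here I write down a barrier in electronic energy above the separated molecules at B3LYP-D3(BJ)/6-31G(d)//B3LYP-D3(BJ)/def2-SVP in the gas phase that comes to 14.1 kcal/mol. Set against B3LYP-D3(BJ)/def2-SVP, B3LYP-D3(BJ)/6-31G(d)//B3LYP-D3(BJ)/def2-SVP moves the barrier, counted from the separated molecules, by 0.9 kcal/mol, which counts as about the same, both in electronic energy in the gas phase.

On to the next name. Computed there is a barrier in electronic energy above the separated molecules at PBE0-D3(BJ)/def2-TZVP//B3LYP-D3(BJ)/def2-SVP in the gas phase that comes to 14.6 kcal/mol. Set against B3LYP-D3(BJ)/def2-SVP, PBE0-D3(BJ)/def2-TZVP//B3LYP-D3(BJ)/def2-SVP moves the barrier, counted from the separated molecules, by 0.4 kcal/mol, which counts as about the same, both in electronic energy in the gas phase.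

Two levels remain, and I take them as a pair. Set against B3LYP-D3(BJ)/def2-SVP, ωB97X-D/def2-SVP//B3LYP-D3(BJ)/def2-SVP raises the barrier, counted from the separated molecules, by 2.7 kcal/mol, both in electronic energy in the gas phase. Set against B3LYP-D3(BJ)/def2-SVP, ωB97X-D/def2-TZVP//B3LYP-D3(BJ)/def2-SVP raises the barrier, counted from the separated molecules, by 6.3 kcal/mol, both in electronic energy in the gas phase.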